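`Br[c:9]1[cH:4][cH:5]o[cH:2]1.C1CC1[CH:1]=[O:8]>>Br[C:9]1=[CH:4][C@@H:5]2O[C@H:2]1[O:8][C@@H:1]2C1CC1`

`CO[c:9]1[cH:4][cH:5]o[cH:2]1.C1CC1[CH:1]=[O:8]>>CO[C:9]1=[CH:4][C@H:5]2O[C@@H:2]1[O:8][C@H:1]2C1CC1`

The pair shown is made of two reactions of a single class: from left to right as drawn, a hetero-Diels-Alder reaction of a diene with a heterodienophile each time.

One group separates the two structures: the bromo member carries a bromine atom on C9, and the methoxy member carries a methoxy group on that same atom. On the left-hand side of each reaction stand two separate molecules, a substituted furan and cyclopropanecarbaldehyde, whose aldehyde carbon is C1 and whose carbonyl oxygen is O8. In the furan ring, C9 lies between C2 and C4, and the ring oxygen lies between C2 and C5. On the right-hand side of each reaction stands one bicyclic molecule. It has two bonds that the left-hand side lacks: C5-C1 and C2-O8. These close a six-membered ring of C1, C5, C4, C9, C2 and O8, with the furan oxygen as a bridge between C2 and C5. Gone are the double bonds of C1-O8, C5-C4 and C9-C2: each drops to a single bond. C4-C9 rises to a double bond. The changed group sits directly on C9, an atom whose bonds change, and C9 is next to C2, which takes up the new bond to O8. On the left-hand side C9 is a furan ring carbon; on the right-hand side it is one end of the C4-C9 double bond.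

The reaction energies compared are electronic ones, for the gas phase; which member has the lower, that is the more negative, reaction energy is said only for differences above 1.0 kcal/mol; the four numbers rest on the structures optimised at B3LYP-D3(BJ)/def2-SVP; a reaction energy is, for both members, the difference between the separate, relaxed molecules of the two sides, left-hand side subtracted from right-hand side.

At B3LYP-D3(BJ)/def2-SVP the bromo member shows a reaction energy of 6.6 kcal/mol, the methoxy member one of 3.7 kcal/mol; the difference comes to 2.9 kcal/mol, and the lower value belongs to the methoxy member.

At B3LYP-D3(BJ)/def2-TZVP, 11.0 kcal/mol is computed as the reaction energy of the bromo member, 8.3 kcal/mol as that of the methoxy member; the two differ by 2.7 kcal/mol, with the methoxy member the lower.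

Subtracting the bromo member's reaction energy from the methoxy member's gives the energy of a formal exchange: the methoxy member's reaction forwards, the bromo member's backwards.

Putting B3LYP-D3(BJ)/def2-TZVP in place of B3LYP-D3(BJ)/def2-SVP shifts the bromo member's reaction energy by +4.4 kcal/mol and the methoxy member's by +4.6 kcal/mol; with its sign, the difference is -2.9 kcal/mol before and -2.7 kcal/mol after the change, 0.2 kcal/mol apart.

For this class the count runs over 527 pairs, which draw on 530 reactions: one reaction energy shifts by 6.7 kcal/mol and a pair's difference by 0.4 kcal/mol (median sizes); in eight pairs out of ten the difference changes by 1.0 kcal/mol at most; a lower member is named at B3LYP-D3(BJ)/def2-SVP in 381 pairs; at B3LYP-D3(BJ)/def2-TZVP that member stays lower in 360, gives way in 2, and the call is too close in 19; this pair was itself counted.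

For one more pair from the class, carry the difference at B3LYP-D3(BJ)/def2-SVP over unchanged; eight times out of ten the difference at B3LYP-D3(BJ)/def2-TZVP lies within 1.0 kcal/mol of that; the lower member stays the lower in 360 of 381 pairs that can be ranked; for a single reaction energy the median shift is 6.7 kcal/mol, two times the difference's 0.4 kcal/mol or more; agreement between the two settings is counted; the accuracy of either level is a separate matter.

This pair's own difference changes by 0.2 kcal/mol between the two settings, within the rule's 1.0 kcal/mol; the methoxy member stays the lower member, at B3LYP-D3(BJ)/def2-SVP and at B3LYP-D3(BJ)/def2-TZVP.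

How often such an estimate holds was counted on some computed cases of the class; for further cases it may hold less often.

The reaction energies are better taken from ωB97M-V/def2-TZVP, which on the same geometries gives +2.5 kcal/mol for the bromo member and -0.9 kcal/mol for the methoxy member.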